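`CC[N+:8](=[CH2:3])[O-:6].CO/[CH:5]=[CH:7]/C`

Let us start with the ring of five atoms on the board: C3, N8 and O6 from one partner, C5 and C7 from the other. We write the reaction out in full, labels and all: `CC[N+:8](=[CH2:3])[O-:6].CO/[CH:5]=[CH:7]/C>>CC[N:8]1[CH2:3][C@H:5](OC)[C@@H:7](C)[O:6]1`.

As drawn, from left to right, this step is a 1,3-dipolar cycloaddition of a nitrone to an alkene.

We begin on the left. In one partner, N8 carries the ethyl group and the formal positive charge, C3 is a methylene end joined to N8 by a double bond, and O6 is bonded to N8 and carries the formal negative charge. In the other partner, C5 bears the methoxy group, C7 bears the methyl group, and C5 and C7 share a double bond.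

Now the right side. Two bonds form in this step. C3-C5 is a new bond, O6-C7 is a new bond, and these two close the ring. Going round that ring, C3 is bonded to N8 and C5, C5 to C7, C7 to O6, and O6 back to N8. C3-N8 drops to a single bond. C5-C7 drops to a single bond. N8-O6 is drawn single on both sides, and the formal charges on N8 and O6 are gone on the right. The methoxy group stays on C5 and the methyl group stays on C7. The path we follow is the endo one, with the methyl group as the reference group.

Three things stay open, and we take them as questions, one at a time. First we agree on terms. What follows is electronic energy at B3LYP-D3(BJ)/def2-SVP in the gas phase, with each barrier counted from the complex of the two partners, wherever nothing else is named. Bond orders are Wiberg bond orders in the IAO basis.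

Where does the transition state lie? The transition state is reached at 47% of the stretch of the path in which the bonds change. Our eyes go to C3-C5 and O6-C7: once 47% of the stretch of the path in which the bonds change lies behind, the electronic energy at B3LYP-D3(BJ)/def2-SVP in the gas phase has come to 21.8 kcal/mol above the complex of the two partners; C3-C5 measures 2.12 Å (bond order 0.43), O6-C7 measures 2.08 Å (0.37).

How high does that point stand? The calculation gives a barrier of 21.8 kcal/mol above the complex of the two partners, in electronic energy at B3LYP-D3(BJ)/def2-SVP in the gas phase. Right beside it stands a barrier of 24.7 kcal/mol above the complex of the two partners, in electronic energy at ωB97M-V/def2-TZVP//B3LYP-D3(BJ)/def2-SVP in the gas phase.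

And how far have the two forming bonds come at that point? Early or late is judged here by the bond orders: on average the two forming bonds have come 42% of their way at the transition state (early under 40%, late over 60%), which makes it central; the place on the way, in per cent of the stretch, is a second measure.

The path runs in one stage.

Then we return to C3-C5 and O6-C7: once 99% of the stretch of the path in which the bonds change lies behind, the electronic energy at B3LYP-D3(BJ)/def2-SVP in the gas phase has come to 11.3 kcal/mol below the complex of the two partners; C3-C5 measures 1.60 Å (bond order 0.93), O6-C7 measures 1.53 Å (0.89).

The point at 99% of that stretch is not the path's end: its energy stands 9.3 kcal/mol above the minimum at the product end of the path. For the step as drawn we have a reaction energy of -20.6 kcal/mol between the minima at the two ends of the path, in electronic energy at B3LYP-D3(BJ)/def2-SVP in the gas phase.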